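How high is the barrier for `FC(F)(F)[C:2]1=[C:9](F)[C:1](=[O:4])[C:6](=[O:5])[O:3]1>>[O+:5]#[C-:6].FC(F)(F)[C:2](=[O:3])[C:9](F)=[C:1]=[O:4]`, and how far does that number differ from one level of theory to another?

Let us start with the bonds. Two bonds have to break, O3-C6 and C6-C1, and both belong to C6. The drawn structures mark no new bond between atoms that were apart. The rest is a change of bond order among the atoms of the ring and the exocyclic O5. O3-C2 rises to a double bond, C1-C9 rises to a double bond, and C9-C2 drops to a single bond. C6-O5 ends as the triple bond of `[C-:6]#[O+:5]`. The drawn ring, made of O3, C2, C9, C1 and C6, has five atoms. The trifluoromethyl group on C2 and the fluorine on C9 are both still there in `O=C=C(F)C(=O)C(F)(F)F`. As drawn, from left to right, this step is a loss of carbon monoxide from a furan-2,3-dione to an alpha-oxoketene.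

Now to your question. The saddle point of this step and the minima on both sides were optimised at B3LYP-D3(BJ)/def2-SVP, and every other level here is a single point on those structures. That leaves three things open. How high is the barrier at the level of the geometries? What do ωB97M-V/def2-TZVP and ωB97X-D/6-311+G(d,p) give on the same structures? And how far is each of them from the geometry's own level?

To begin with the energies, unless something else is named, an energy here is an electronic energy at B3LYP-D3(BJ)/def2-SVP in the gas phase, and a barrier is counted from the reactant at its lowest located minimum. For the level of the geometries, the calculation gives a barrier in electronic energy above the reactant at its lowest located minimum at B3LYP-D3(BJ)/def2-SVP in the gas phase that comes to 28.5 kcal/mol. With the first single point, the step shows a barrier in electronic energy above the reactant at its lowest located minimum at ωB97M-V/def2-TZVP//B3LYP-D3(BJ)/def2-SVP in the gas phase that comes to 28.1 kcal/mol. The next single point assigns the step a barrier in electronic energy above the reactant at its lowest located minimum at ωB97X-D/6-311+G(d,p)//B3LYP-D3(BJ)/def2-SVP in the gas phase that comes to 28.9 kcal/mol.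

What about the two sides of the step, with carbon monoxide and the alpha-oxoketene apart from each other? The level of the geometries yields a 25.0 kcal/mol reaction energy in electronic energy between the separate, relaxed molecules of the two sides at B3LYP-D3(BJ)/def2-SVP in the gas phase. The first single point brings an 18.0 kcal/mol reaction energy in electronic energy between the separate, relaxed molecules of the two sides at ωB97M-V/def2-TZVP//B3LYP-D3(BJ)/def2-SVP in the gas phase. The next one comes out with an 18.9 kcal/mol reaction energy in electronic energy between the separate, relaxed molecules of the two sides at ωB97X-D/6-311+G(d,p)//B3LYP-D3(BJ)/def2-SVP in the gas phase.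

That leaves the third question, taken in the same order of levels. For the first single point, in electronic energy in the gas phase, the change from B3LYP-D3(BJ)/def2-SVP to ωB97M-V/def2-TZVP//B3LYP-D3(BJ)/def2-SVP moves the barrier, counted from the reactant at its lowest located minimum, by 0.4 kcal/mol, which counts as about the same. For the next one, in electronic energy in the gas phase, the change from B3LYP-D3(BJ)/def2-SVP to ωB97X-D/6-311+G(d,p)//B3LYP-D3(BJ)/def2-SVP moves the barrier, counted from the reactant at its lowest located minimum, by 0.4 kcal/mol, which counts as about the same.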